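For the step `C=C/[CH:1]=[N+:9](/C)[CH2-:6].C[C:8]#[C:2]C(F)F>>C=C[C@H:1]1[N:9](C)[CH2:6][C:8](C)=[C:2]1C(F)F`, how high is the barrier, and where along the path does the transition state lie?

The answer starts from the structures. On the left, C1 bears a vinyl group and one hydrogen and stands in a double bond to N9. N9 bears a methyl group and the formal positive charge. C6 is a methylene end with the formal negative charge, and it is bonded to N9. C1 and C6 are thus the two carbons attached to N9 besides the methyl carbon. In the second partner, C8 bears a methyl group, C2 bears a difluoromethyl group, and a triple bond joins the two. Two bonds form: C1-C2 and C6-C8. C1-N9 drops to a single bond. C2-C8 is drawn triple on the left and double on the right. The product as drawn holds a five-membered ring with one nitrogen in it. In that ring N9 is neutral and keeps its methyl group, C1 keeps its vinyl group and its hydrogen, C2 keeps the difluoromethyl group, and C8 keeps its methyl group.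

The step drawn here, read from left to right, is a 1,3-dipolar cycloaddition of an azomethine ylide to an alkyne.

Two matters stay open: where the transition state lies on the path, and how high it stands. The setting, unless another is named: electronic energy, B3LYP-D3(BJ)/def2-SVP, the gas phase, with a barrier measured from the complex of the two partners. By bond order is meant the Wiberg bond order in the IAO basis.

Where on the path does the transition state lie? The transition state is reached at 26% of the stretch of the path in which the bonds change. The atoms to look at there are C1 and C2, and C6 and C8. In the calculation, once 26% of the stretch of the path in which the bonds change lies behind, the electronic energy at B3LYP-D3(BJ)/def2-SVP in the gas phase has come to 5.4 kcal/mol above the complex of the two partners; C1-C2 measures 2.58 Å (bond order 0.16), C6-C8 measures 2.35 Å (0.25).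

How far have the two forming bonds come at that place? At the transition state the two forming bonds stand, on average, at 20% of their change in bond order; under 40% counts as early and over 60% as late, so it is early; the per cent of the stretch measures something else, the place on the way.

How high is the barrier? The step meets a barrier of 5.4 kcal/mol at B3LYP-D3(BJ)/def2-SVP in the gas phase, in electronic energy, above the complex of the two partners, and beside it stands a barrier of 5.5 kcal/mol at ωB97M-V/def2-TZVP//B3LYP-D3(BJ)/def2-SVP in the gas phase, in electronic energy, above the complex of the two partners.

The path has a single stage.

Beyond the saddle point, the atoms to look at are again C1 with C2 and C6 with C8. Once 97% of the stretch of the path in which the bonds change lies behind, the electronic energy at B3LYP-D3(BJ)/def2-SVP in the gas phase has come to 48.0 kcal/mol below the complex of the two partners; C1-C2 measures 1.63 Å (bond order 0.90), C6-C8 measures 1.55 Å (0.97).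

The path goes on beyond the point at 97% of that stretch: the energy there is still 21.8 kcal/mol above the minimum at the product end of the path. The step as drawn comes with a -69.8 kcal/mol reaction energy at B3LYP-D3(BJ)/def2-SVP in the gas phase, in electronic energy, between the minima at the two ends of the path.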